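Take the drawing, `Clc1cnc[c:5]([N:8]=[N+:2]=[N-:1])[n:4]1>>Clc1cnc[c:5]2[n:8][n:2][n:1][n:4]12`, and read what sits around the reacting atoms. The azide group stands on C5, and the ring nitrogen N4 is the direct neighbour of C5. The chlorine stands on the ring carbon at the other side of N4. What has to happen? The terminal azide nitrogen N1 must reach N4, and the N4-N1 bond forms. You end up with a five-membered ring fused to the six-membered one. As drawn, from left to right, this step is an azide-tetrazole ring closure.

How high should the climb be? The forecaster reasoned that N4 would be a weak nucleophile, being a ring nitrogen of reduced basicity. It argued that the chlorine would weaken N4 further. It thought that an electron-poor ring would make N1 a readier acceptor, and it assumed that this would partly compensate. The forecaster expected the azide to pay for bending toward N4. And the end point? The forecaster reasoned that the new ring would bring a gain in energy. It thought that the reorganisation of the six-membered ring would offset that gain in part. It concluded that the closure would release energy overall.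

Now to the calculation. What follows is electronic energy at ωB97M-V/def2-TZVP on geometries from B3LYP-D3(BJ)/def2-SVP in the gas phase, with each barrier counted from the reactant at its lowest located minimum, wherever nothing else is named. The step comes out with a barrier of 23.0 kcal/mol in electronic energy above the reactant at its lowest located minimum at ωB97M-V/def2-TZVP//B3LYP-D3(BJ)/def2-SVP in the gas phase. The blind forecast of 20.0 kcal/mol for the barrier in electronic energy above the reactant at its lowest located minimum at ωB97M-V/def2-TZVP//B3LYP-D3(BJ)/def2-SVP in the gas phase came out 3.0 kcal/mol too low.

Is there a second place to start the count? There is, and from it you get a barrier of 23.0 kcal/mol in electronic energy above the minimum at the reactant end of the path at ωB97M-V/def2-TZVP//B3LYP-D3(BJ)/def2-SVP in the gas phase.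

Now hold the structures still and change the method. Keeping the structures of the saddle point and of the minima on both sides as B3LYP-D3(BJ)/def2-SVP gave them, the barrier in electronic energy above the reactant at its lowest located minimum in the gas phase is 24.2 kcal/mol at B3LYP-D3(BJ)/def2-SVP, 24.2 kcal/mol at PBE0-D3(BJ)/def2-SVP, 24.9 kcal/mol at ωB97X-D/def2-TZVP and 23.0 kcal/mol at ωB97M-V/def2-TZVP. How far does each method move the number? For the first pair, going from B3LYP-D3(BJ)/def2-SVP to PBE0-D3(BJ)/def2-SVP//B3LYP-D3(BJ)/def2-SVP, in electronic energy in the gas phase, moves the barrier, counted from the reactant at its lowest located minimum, by 0.0 kcal/mol: the two values count as about the same. For the second pair, going from B3LYP-D3(BJ)/def2-SVP to ωB97X-D/def2-TZVP//B3LYP-D3(BJ)/def2-SVP, in electronic energy in the gas phase, moves the barrier, counted from the reactant at its lowest located minimum, by 0.7 kcal/mol: the two values count as about the same.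

Where does the step lead? The path shows a 2.5 kcal/mol reaction energy in electronic energy between the minima at the two ends of the path at ωB97M-V/def2-TZVP//B3LYP-D3(BJ)/def2-SVP in the gas phase. The step has a 2.5 kcal/mol reaction energy in electronic energy between the reactant and the product, each at its lowest located minimum at ωB97M-V/def2-TZVP//B3LYP-D3(BJ)/def2-SVP in the gas phase. The calculation adds an 8.3 kcal/mol reaction energy in electronic energy between the minima at the two ends of the path at B3LYP-D3(BJ)/def2-SVP in the gas phase. The blind forecast of -4.0 kcal/mol for the reaction energy in electronic energy between the reactant and the product, each at its lowest located minimum at ωB97M-V/def2-TZVP//B3LYP-D3(BJ)/def2-SVP in the gas phase came out 6.5 kcal/mol too low.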